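`C[BH-:7](C)[O+:3]=[CH:9]C1CCC1`

What is the barrier of the step below, and what number does it take with each kind of energy and each starting point of the count?

Boron B7 carries two methyl groups and H7 and bears a formal negative charge. Its neighbour O3 bears a formal positive charge and is double-bonded to C9, which holds a cyclobutyl group: `C[BH-:7](C)[O+:3]=[CH:9]C1CCC1>>C[B:7](C)[O:3][CH2:9]C1CCC1`.

As drawn, from left to right, this step is a hydride shift from boron to carbon in the Lewis adduct of a borane and a carbonyl compound.

The bond H7-C9 forms and B7-H7 breaks, while C9-O3 drops to a single bond. The product is neutral.

From these structures one would expect C9 to be strongly electrophilic and B7 to be a reasonably good hydride donor. The forecaster reasoned that H7 lay close to its target and that the charges would be quenched along the way. The forecaster expected the compact cyclic path to keep a clear barrier in place.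

For the whole step the forecaster expected a strongly downhill reaction. It reasoned that a zwitterion with a weak dative boron-oxygen bond should become a neutral product with a very strong boron-oxygen single bond and a new carbon-hydrogen bond. It expected this gain to repay the loss of the carbon-oxygen pi bond and the boron-hydrogen bond.

What follows is electronic energy at ωB97M-V/def2-TZVP on geometries from B3LYP-D3(BJ)/def2-SVP in the gas phase wherever nothing else is named, with each barrier counted from the reactant at its lowest located minimum.

The calculation gives an 11.1 kcal/mol barrier in electronic energy above the reactant at its lowest located minimum at ωB97M-V/def2-TZVP//B3LYP-D3(BJ)/def2-SVP in the gas phase.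

The blind forecast of 10.0 kcal/mol for the barrier in electronic energy above the reactant at its lowest located minimum at ωB97M-V/def2-TZVP//B3LYP-D3(BJ)/def2-SVP in the gas phase came out 1.1 kcal/mol too low, which counts as a hit.

The next kind of energy brings a 10.2 kcal/mol barrier in electronic energy with zero-point energy above the reactant at its lowest located minimum at ωB97M-V/def2-TZVP//B3LYP-D3(BJ)/def2-SVP in the gas phase. Next in line stands a 9.9 kcal/mol barrier in enthalpy above the reactant at its lowest located minimum at ωB97M-V/def2-TZVP//B3LYP-D3(BJ)/def2-SVP in the gas phase.

The free energy of activation is the difference in free energy between the transition state and the reactant.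

The harmonic treatment yields a 10.7 kcal/mol barrier in free energy (harmonic, 1 atm) above the reactant at its lowest located minimum at ωB97M-V/def2-TZVP//B3LYP-D3(BJ)/def2-SVP in the gas phase. For the low modes the calculation has a 10.5 kcal/mol barrier in free energy (low modes after Grimme, 1 atm) above the reactant at its lowest located minimum at ωB97M-V/def2-TZVP//B3LYP-D3(BJ)/def2-SVP in the gas phase. The second standard state comes with a 10.7 kcal/mol barrier in free energy (harmonic, 1 M) above the reactant at its lowest located minimum at ωB97M-V/def2-TZVP//B3LYP-D3(BJ)/def2-SVP in the gas phase. With the low modes treated the same way, it comes with a 10.5 kcal/mol barrier in free energy (low modes after Grimme, 1 M) above the reactant at its lowest located minimum at ωB97M-V/def2-TZVP//B3LYP-D3(BJ)/def2-SVP in the gas phase. Going from electronic energy to free energy (low modes after Grimme, 1 M) at B3LYP-D3(BJ)/def2-SVP in the gas phase moves the barrier, counted from the reactant at its lowest located minimum, by 0.6 kcal/mol, which counts as about the same.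

The count can also begin elsewhere. The minimum at the reactant end of the path is a starting point of its own, and from it the calculation reports a 10.0 kcal/mol barrier in electronic energy above the minimum at the reactant end of the path at ωB97M-V/def2-TZVP//B3LYP-D3(BJ)/def2-SVP in the gas phase.

The step closes with a -45.9 kcal/mol reaction energy in electronic energy between the minima at the two ends of the path at ωB97M-V/def2-TZVP//B3LYP-D3(BJ)/def2-SVP in the gas phase. The geometry method reports a -45.8 kcal/mol reaction energy in electronic energy between the minima at the two ends of the path at B3LYP-D3(BJ)/def2-SVP in the gas phase. The separate molecules show a -45.3 kcal/mol reaction energy in electronic energy between the separate, relaxed molecules of the two sides at ωB97M-V/def2-TZVP//B3LYP-D3(BJ)/def2-SVP in the gas phase. The blind forecast of -28.0 kcal/mol for the reaction energy in electronic energy between the separate, relaxed molecules of the two sides at ωB97M-V/def2-TZVP//B3LYP-D3(BJ)/def2-SVP in the gas phase came out 17.3 kcal/mol too high.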